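`FC(F)[C:8](=[CH2:6])[N-:7][N+:9]#[C:2]c1ccccc1`

Notes to self, reading the drawing first: a phenyl ring on C2, a difluoromethyl group on C8, two hydrogens and nothing else on C6: `FC(F)[C:8](=[CH2:6])[N-:7][N+:9]#[C:2]c1ccccc1>>FC(F)[C:8]1=[N:7][N:9]=[C:2](c2ccccc2)[CH2:6]1`. The step drawn here, read from left to right, is a 1,5-electrocyclisation of an N-vinyl nitrile imine.

Start with the reactant. It holds an open chain of five atoms with two free ends, in the order C6, C8, N7, N9, C2. C6 is the methylene end, joined by a double bond to C8. C8 carries the difluoromethyl group and has a single bond to N7. N7 bears the formal minus charge and is singly bonded to N9 on its other side. N9 bears the formal plus charge and is tied to C2 by a triple bond. C2 is the other end of the chain, with the phenyl ring as its one substituent. The molecule is neutral overall, its two formal charges sitting on neighbouring nitrogens.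

Now the changes, bond by bond. C2-C6 is the one new bond, and it joins the two ends of the chain. C8-C6 drops to a single bond. N7-C8 rises to a double bond. C2-N9 goes from triple to double as drawn. No bond breaks outright, and no hydrogen moves: the reactant and the product are isomers. The bonds of the phenyl ring and of the difluoromethyl group stay off the list of changes.

New in the product is a five-membered ring with the two nitrogens bonded to each other and no formal charge anywhere. C2 keeps the phenyl ring, C8 keeps the difluoromethyl group, and C6 is now a ring methylene between them.

In this class one molecule passes through the saddle point; level, geometries and harmonic frequencies: B3LYP-D3(BJ)/def2-SVP, gas phase; both barriers count from the reactant at its lowest located minimum. The energy that vibrations keep at absolute zero, the zero-point energy, differs between starting point and saddle point: that difference is added. The barrier goes from 18.2 kcal/mol in electronic energy to 17.6 kcal/mol with zero-point energy: by -0.6 kcal/mol. 99 reactions of the class are counted: their median correction is -0.7 kcal/mol, and four of five run from -0.8 kcal/mol to -0.5 kcal/mol. For a further reaction of the class: its electronic barrier less 0.7 kcal/mol, margin 0.2 kcal/mol: enough in at least four of five counted reactions. What the median correction gives here, 17.5 kcal/mol, misses the computed 17.6 kcal/mol by 0.1 kcal/mol: inside the margin.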